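Two bonds have to change in `c1ccc(CC[CH2:3][N+:1]#[C-:8])cc1>>c1ccc(CC[CH2:3][C:8]#[N:1])cc1`: C3-C8 forms and C3-N1 breaks.

What is C3 bonded to at the start? C3 is the end of a chain of three methylene groups attached to the phenyl ring. It is bonded to N1, and N1 is joined by a triple bond to C8, which stands at the tip of the molecule. This is an isocyano group: N1 carries a formal plus charge, C8 carries a formal minus charge, and C8 bears no hydrogen and no further substituent.

What is C3 bonded to at the end? In the product C3 is bonded to C8, and C8 is joined by a triple bond to N1, which now stands at the tip of the molecule. This is a cyano group, drawn with no formal charges.

What is the change as a whole? N1 and C8 are joined by a triple bond on both sides of the arrow, and C3 trades one of them for the other as its neighbour. The group keeps its two atoms and reverses their order on the chain.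

Does anything else take part? One molecule goes in and one comes out, with the same atoms, so the product is an isomer of the reactant. No hydrogen changes its place, and the phenyl ring and the two other methylene groups are drawn alike on both sides. All that happens in this step happens among three atoms: C3, N1 and C8.

How high is the barrier to this exchange of neighbours?

Each number in a solvent rests on single points at the gas-phase geometries, in electronic energy at B3LYP-D3(BJ)/def2-SVP, and is set against the gas phase; the barrier is counted from the minimum at the reactant end of the path; up to 0.5 kcal/mol counts as about the same.

The calculation finds a barrier of 43.3 kcal/mol in the gas phase for this exchange at C3.

The conductor-like model raises the barrier by 0.6 kcal/mol in acetonitrile and raises it by 0.3 kcal/mol in toluene: the second counts as about the same as in the gas phase.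

SMD leaves the barrier unchanged to the tenth of a kcal/mol in acetonitrile and lowers it by 0.2 kcal/mol in toluene: both count as about the same as in the gas phase.

The two continuum models part most for acetonitrile: SMD gives a barrier 0.6 kcal/mol lower than the conductor-like model.

Charges are IAO charges.

The labelled atoms are C3, the methylene carbon at the end of the chain, N1, the nitrogen of the group, and C8, its carbon; at these atoms C3-C8 forms and C3-N1 breaks.

The labelled atoms bear about as much charge, whatever its sign, at the transition state as at the reactant end of the path.

Of every 100 steps computed alike whose labelled atoms bear about as much charge, signs aside, at the transition state, acetonitrile in the conductor-like model lowers the barrier in 51, leaves it about the same in 33 and raises it in 16: this step is one of the 16 with the higher barrier; in SMD acetonitrile leaves this step's barrier about the same.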